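Question: what does the step `CC(C)C[C:3]1=[CH:7][CH2:6][C:4](=O)[O:5][C@H:2]1C>>CC(C)C/[C:3]([CH:7]=[CH2:6])=[CH:2]\C.O=[C:4]=[O:5]` do at its labelled atoms, and what barrier does the calculation give for it?

In `CC(C)C[C:3]1=[CH:7][CH2:6][C:4](=O)[O:5][C@H:2]1C`, C2 carries a methyl group and one hydrogen and is a stereocentre as drawn; its neighbour C3 carries an isobutyl group and a double bond to C7, which carries one hydrogen; C6 is a methylene between C7 and the carbonyl carbon C4, and the ring oxygen O5 joins C4 to C2. As drawn, from left to right, this step is a retro-hetero-Diels-Alder loss of carbon dioxide from a 3,6-dihydro-2-pyranone to a diene. The drawn ring has six atoms, and neither product has a ring. Two bonds break: C6-C4 and C2-O5. C4 leaves with O5 and its carbonyl oxygen as `O=[C:4]=[O:5]`, and O5-C4 rises to a double bond. In the diene `[CH2:6]=[CH:7]/[C:3](=[CH:2]/C)CC(C)C`, C6 is a methylene end and C2 is no stereocentre. On the carbon chain, C6-C7 rises to a double bond, C7-C3 drops to a single bond and C3-C2 rises to a double bond.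

Barriers are heights above the reactant at its lowest located minimum; all barriers rest on electronic energies from B3LYP-D3(BJ)/def2-SVP; a solvent model enters by single points alone, on the geometries optimised in the gas phase. For this step the calculation gives a barrier of 35.8 kcal/mol in the gas phase and of 34.4 kcal/mol in a conductor-like polarizable continuum model of toluene; the shift with the change of medium is -1.4 kcal/mol. Taking the 493 counted steps of the class together, the median of the shifts is -1.2 kcal/mol, and -2.2 kcal/mol to -0.4 kcal/mol is the span of eight in ten; this step is one of the counted; it lies within that span. Should a further step of the class come up, the class's rule gives that step's barrier in the conductor-like model of toluene as the one in the gas phase less 1.2 kcal/mol, plus or minus 1.0 kcal/mol, the span's greatest distance from the median; such a margin leaves the continuum model's own error aside; with 1.0 kcal/mol of margin on 1.2 kcal/mol, eight cases of ten share the sign of the shift, while its size runs from -2.2 kcal/mol to -0.4 kcal/mol. This step's barrier by the rule is 35.8 kcal/mol less 1.2 kcal/mol, which is 34.6 kcal/mol, and the calculation in the conductor-like model of toluene has 34.4 kcal/mol; the gap, 0.2 kcal/mol, lies inside the margin; with nothing taken off the gap would be 1.4 kcal/mol.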